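`[CH:3]#[N+:1][CH2-:5].C/[CH:2]=[CH:4]/CC#N`

What the drawing gives me is a methyl group on C2 and a cyanomethyl group on C4 of the alkene `C/[CH:2]=[CH:4]/CC#N`. The second alkene, `C/[CH:2]=[CH:4]/C1OCCO1`, keeps the methyl group on C2 and carries a 1,3-dioxolan-2-yl group on C4. Both meet the same dipole, `[CH:3]#[N+:1][CH2-:5]`, whose end carbons are C3 and C5. The cyanomethyl case as a whole is `[CH:3]#[N+:1][CH2-:5].C/[CH:2]=[CH:4]/CC#N>>C[C@@H:2]1[CH:3]=[N:1][CH2:5][C@H:4]1CC#N`. Its partner case ends in `C[C@@H:2]1[CH:3]=[N:1][CH2:5][C@H:4]1C1OCCO1`. In both, C3-C2 forms and C5-C4 forms, while C2-C4 drops to a single bond. Each product is a five-membered ring holding a carbon-nitrogen double bond.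

The one thing changed therefore sits directly on an atom that gains a bond. The atom joined to C4 is a saturated carbon in both cases: a methylene carrying the cyano group in one, the ring carbon between the two oxygens in the other.

The forecaster reasoned that neither group would be conjugated with the double bond. It reasoned that the ylide would donate electrons into the empty orbital of the alkene, and that anything draining the double bond should lower the barrier. The forecaster expected the cyano group to pull on the double bond through its methylene. It judged that the oxygen lone pairs of the other group would partly compensate and leave a weaker pull. It also expected the branched ring carbon to stand in the way of C5 at C4 more than the slim cyanomethyl group would. The forecaster concluded that the cyanomethyl member should have the lower barrier, and it guessed a size for the gap.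

Here the level is ωB97M-V/def2-TZVP//B3LYP-D3(BJ)/def2-SVP in the gas phase, energies are told in electronic energy and a barrier is measured from the separated molecules, save where something else is named. The blind forecast that the cyanomethyl member would have the lower barrier does not hold: the barrier in electronic energy above the separated molecules at ωB97M-V/def2-TZVP//B3LYP-D3(BJ)/def2-SVP in the gas phase for the cyanomethyl member, 9.2 kcal/mol, is higher than that for the 1,3-dioxolan-2-yl member, 6.7 kcal/mol. As for the size of the gap, the blind forecast of 1.2 kcal/mol for the gap by which the cyanomethyl member would lie below the other, both barriers taken in electronic energy above the separated molecules at ωB97M-V/def2-TZVP//B3LYP-D3(BJ)/def2-SVP in the gas phase, came out 3.7 kcal/mol too large.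

Set side by side in the calculation, the barrier in electronic energy above the separated molecules at ωB97M-V/def2-TZVP//B3LYP-D3(BJ)/def2-SVP in the gas phase of the 1,3-dioxolan-2-yl member lies 2.5 kcal/mol below that of the cyanomethyl member.

Now I want to see the two transition states. Bond orders are Wiberg bond orders in the IAO basis and charges are IAO charges, at B3LYP-D3(BJ)/def2-SVP. The group stands on C4, and the bond to look at is C5-C4, with C3-C2 beside it. C3-C2 and C5-C4 are about equally far along at the transition state of the cyanomethyl member, and at the transition state of the 1,3-dioxolan-2-yl member, C3-C2 and C5-C4 are about equally far along. The transition state is early in both members. The two members are about the same in the share of its change in bond order that C3-C2 has made, the share of its change in bond order that C5-C4 has made, the charge on C3, the charge on C2 and the charge on C4, all at the transition state.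

The reacting carbon C5 comes next. The cyanomethyl member has C5 with a charge of -0.23 e at the transition state of the cyanomethyl member, and the 1,3-dioxolan-2-yl member has C5 with a charge of -0.21 e at the transition state of the 1,3-dioxolan-2-yl member.

At the end of the step, the reaction energy in electronic energy between the separate, relaxed molecules of the two sides at ωB97M-V/def2-TZVP//B3LYP-D3(BJ)/def2-SVP in the gas phase for the 1,3-dioxolan-2-yl member, -78.0 kcal/mol, is lower than that for the cyanomethyl member, -75.6 kcal/mol.

Back at the barriers, the barrier in electronic energy above the separated molecules at B3LYP-D3(BJ)/def2-SVP in the gas phase for the 1,3-dioxolan-2-yl member, 4.1 kcal/mol, is lower than that for the cyanomethyl member, 6.3 kcal/mol.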